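The first thought on seeing the structures starts from this drawing: `O=[S@:7]1[CH2:6][CH:3]=[CH:4][C@@H:5](c2ccccn2)[O:9]1>>O=[S:7]=[O:9].c1ccc(/[CH:5]=[CH:4]\[CH:3]=[CH2:6])nc1`. The forecaster pictured the ring opening at its two saturated ends.

The ring of the reactant holds six atoms: S7, C6, C3, C4, C5 and O9. S7 also carries an oxygen outside the ring, C5 carries the pyridyl group, C6 is a plain methylene, and C3 and C4 share the ring's double bond. As drawn, C6-S7 and C5-O9 break, and S7 leaves with O9 as sulfur dioxide. C3-C4 drops to a single bond, while C6-C3 and C4-C5 rise to double bonds. The step drawn here, read from left to right, is a retro-hetero-Diels-Alder loss of sulfur dioxide from a sultine to a diene.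

How far should each breaking bond stretch at the saddle point? The forecaster reasoned that the pyridyl group would stabilise C5 as C5-O9 lengthens. It expected no such help for the methylene C6. It also thought that O9 would be the better leaving partner since it ends up in neutral sulfur dioxide with a strong sulfur-oxygen double bond. So C5-O9 should stretch farther from its starting length than C6-S7 should. The carbon-sulfur distance should still be the larger number at the saddle point, since that bond was expected to start longer.

How high should the barrier be? The forecaster judged that the conjugation gained in the diene would be the main electronic driving force. It reasoned that the loss of the two broken bonds would be the main cost. The forecaster concluded that the balance of these two should fix the height of the barrier.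

Where on the path should the saddle point lie? The forecaster assumed that the separated products would lie above the reactant in electronic energy. It concluded that the transition state should resemble the products and stand late.

Now the calculation. The reacting atoms form a ring of six atoms in an exo transition state. The path runs in one stage, and the saddle point has a single imaginary frequency of 373i cm-1.

What are the two lengths? The reactant has a C5-O9 distance of 1.44 Å at the reactant end of the path, and the optimised saddle point has a C5-O9 distance of 2.00 Å at the transition state. The forecast of 2.15 Å for C5-O9 was 0.15 Å too long, which counts as a hit.

On the sulfur side of the ring, the reactant has a C6-S7 distance of 1.87 Å at the reactant end of the path, and the saddle point has a C6-S7 distance of 2.22 Å at the transition state. The forecast of 2.45 Å for C6-S7 was 0.23 Å too long.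

How far have the bonds come at that point? The charges are IAO charges and the bond orders are of Wiberg's kind, in the IAO basis, at B3LYP-D3(BJ)/def2-SVP. Of the two breaking bonds, the saddle point shows a bond order of 0.36 for C5-O9 at the transition state and a bond order of 0.47 for C6-S7. Along the carbon chain it shows a bond order of 1.34 for C6-C3, a bond order of 1.32 for C4-C5 and a bond order of 1.51 for C3-C4. The link between sulfur and oxygen in the ring stands at a bond order of 1.09 for O9-S7. C5-O9 has covered 61% of the way to its product bond order, and C6-S7 has covered 46% of the way to its product bond order. On average the two breaking bonds stand at 54% of their change in bond order. As for the place of the saddle point on the path, the blind forecast that the transition state would be late does not hold: the saddle point is central.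

How high is the climb? The level is B3LYP-D3(BJ)/def2-TZVP//B3LYP-D3(BJ)/def2-SVP in the gas phase and the energies are given in electronic energy, unless something else is named; a barrier is counted from the reactant at its lowest located minimum. For the two sides of the step, the calculation arrives at a reaction energy in electronic energy between the separate, relaxed molecules of the two sides at B3LYP-D3(BJ)/def2-TZVP//B3LYP-D3(BJ)/def2-SVP in the gas phase that comes to 1.7 kcal/mol. The climb to the saddle point comes out as a barrier of 17.6 kcal/mol in electronic energy above the reactant at its lowest located minimum at B3LYP-D3(BJ)/def2-TZVP//B3LYP-D3(BJ)/def2-SVP in the gas phase. The blind forecast of 22.0 kcal/mol for the barrier in electronic energy above the reactant at its lowest located minimum at B3LYP-D3(BJ)/def2-TZVP//B3LYP-D3(BJ)/def2-SVP in the gas phase was 4.4 kcal/mol too high. B3LYP-D3(BJ)/def2-TZVP puts this step's barrier too low: on the same geometries ωB97M-V/def2-TZVP gives 28.8 kcal/mol. ωB97M-V/def2-TZVP also gives this step a reaction energy of +8.3 kcal/mol, though it may overshoot there.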